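`COC(=O)Oc1cccc[c:3]1[O:4]/[C:1](C)=[N:6]/C>>COC(=O)Oc1cccc[c:3]1[N:6](C)[C:1](C)=[O:4]`

`CCC(=O)c1cccc[c:3]1[O:4]/[C:1](C)=[N:6]/C>>CCC(=O)c1cccc[c:3]1[N:6](C)[C:1](C)=[O:4]`

The two reactions drawn here belong to one class: read from left to right, each is a Chapman rearrangement.

One thing differs between the two structures: the group on the ring carbon next to C3. In the methoxycarbonyloxy member that carbon carries the methoxycarbonyloxy group, joined to the ring through an oxygen; this oxygen is bound to a carbonyl carbon that also bears a methoxy group. In the propanoyl member the same position carries the propanoyl group, joined to the ring directly through its carbonyl carbon, which also bears an ethyl group.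

The rest of each molecule is the same. It is an aryl imidate: a benzene ring whose carbon C3 is bound to O4, with O4 bound to C1. C1 carries a methyl group and a double bond to N6, and N6 carries a methyl group.

The drawn change is the same for both reactions. C3-N6 forms and C3-O4 breaks, so the aryl ring passes from oxygen to nitrogen. O4-C1 rises to a double bond, and C1-N6 drops to a single bond. The changed group is therefore one atom away from C3, an atom that gains one bond and loses another, and its own bonds are drawn alike on both sides.

Each product is a tertiary amide. N6 carries the ring, its methyl group and C1, while C1 carries its methyl group and the carbonyl oxygen O4.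

The barriers are told in electronic energy, in the gas phase; which barrier is the lower is said only for gaps over 1.0 kcal/mol; one set of geometries, from B3LYP-D3(BJ)/def2-SVP, serves both levels; the two barriers have one kind of zero: the reactant at its lowest located minimum.

The barriers at B3LYP-D3(BJ)/def2-SVP are 39.7 kcal/mol for the methoxycarbonyloxy member and 33.7 kcal/mol for the propanoyl member; the gap is 6.0 kcal/mol, and the lower barrier is the propanoyl member's.

For the methoxycarbonyloxy member the barrier at ωB97M-V/def2-TZVP is 40.1 kcal/mol, for the propanoyl member it is 34.4 kcal/mol; the propanoyl member's is the lower by 5.7 kcal/mol.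

The change from B3LYP-D3(BJ)/def2-SVP to ωB97M-V/def2-TZVP moves the methoxycarbonyloxy member's barrier by +0.4 kcal/mol and the propanoyl member's by +0.7 kcal/mol; the gap, the propanoyl member's barrier less the methoxycarbonyloxy member's, goes from -6.0 kcal/mol to -5.7 kcal/mol: a move of 0.3 kcal/mol.

Across 178 counted pairs of 132 reactions in this class, the same change of level moves a barrier by 0.5 kcal/mol in the median and a pair's gap by 0.5 kcal/mol, sizes without sign; eight of ten gaps move by 1.0 kcal/mol or less; among the 99 pairs with a called gap at B3LYP-D3(BJ)/def2-SVP the order is the same at ωB97M-V/def2-TZVP for 79, the other way round for none and too close to call for 20; this pair is one of those counted.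

For a further pair of this class, the gap at ωB97M-V/def2-TZVP is usually found within 1.0 kcal/mol of the gap at B3LYP-D3(BJ)/def2-SVP; the barriers themselves move no further in this class: 0.5 kcal/mol in the median against 0.5 kcal/mol; these numbers are on the change of level alone, not on how true either level is.

Worked on this pair: a move of 0.3 kcal/mol, within the 1.0 kcal/mol that eight of ten keep; the pair's order holds: the propanoyl member has the lower barrier at B3LYP-D3(BJ)/def2-SVP and at ωB97M-V/def2-TZVP.

How often such an estimate holds was counted on some computed cases of the class; for further cases it may hold less often.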